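Question: when nitrous oxide adds across the double bond of a cis alkene that bears a methyl group at one end and a cyclobutyl ring at the other, what separates the two possible orientations of the addition?

The partners are `[N-:2]=[N+:9]=[O:8]` and `C/[CH:6]=[CH:7]\C1CCC1`. In the alkene, C6 carries the methyl group and C7 carries the cyclobutyl ring, and each of these two carbons also keeps one hydrogen. The two groups stand cis across the C6-C7 double bond. In nitrous oxide, N9 is the central atom and carries the formal positive charge. The terminal nitrogen N2 carries the formal negative charge, and the oxygen O8 is the other end of the chain. Both ends of this chain must bond to the alkene carbons, and a five-membered ring is the product whichever way round the chain lies.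

That leaves a fork. Path 1 is drawn as `[N-:2]=[N+:9]=[O:8].C/[CH:6]=[CH:7]\C1CCC1>>C[C@H:6]1[O:8][N:9]=[N:2][C@H:7]1C1CCC1`. Here O8-C6 forms and N2-C7 forms, placing the oxygen on the methyl carbon and the terminal nitrogen on the cyclobutyl carbon, and the product is `C[C@H]1ON=N[C@H]1C1CCC1`. Path 2 is drawn as `[N-:2]=[N+:9]=[O:8].C/[CH:6]=[CH:7]\C1CCC1>>C[C@@H:6]1[N:2]=[N:9][O:8][C@@H:7]1C1CCC1`. Here O8-C7 forms and N2-C6 forms, placing the oxygen on the cyclobutyl carbon and the terminal nitrogen on the methyl carbon, and the product is `C[C@@H:6]1[N:2]=[N:9][O:8][C@@H:7]1C1CCC1`. On both paths the alkene bond drops to a single bond, and so does the bond from O8 to N9.

From the structures alone, a forecaster could reason as follows. The forecaster reasoned that the occupied orbital of the alkene would interact mainly with the empty orbital of nitrous oxide. It argued, probably mistakenly, that N2 would be the nucleophilic end of the chain and that O8 would be the electrophilic end; in nitrous oxide the oxygen is usually taken as the nucleophilic end and the terminal nitrogen as the electrophilic one. The carbon bonding to oxygen was thought to develop a partial positive charge. The carbon bonding to nitrogen was expected to be the tighter site. The forecaster judged that cyclobutyl would be a better donor than methyl. It also judged that cyclobutyl would take up more room than methyl. Both effects should then favour the cyclobutyl carbon at the oxygen end and the methyl carbon at the nitrogen end. The forecaster expected that path 2 would have the lower barrier.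

Unless something else is named, barriers are counted from the separated molecules and given in electronic energy, in the gas phase, at ωB97M-V/def2-TZVP//B3LYP-D3(BJ)/def2-SVP. The blind forecast that path 2 would have the lower barrier does not hold: the barrier in electronic energy above the separated molecules at ωB97M-V/def2-TZVP//B3LYP-D3(BJ)/def2-SVP in the gas phase on path 1, 27.5 kcal/mol, and that on path 2, 27.3 kcal/mol, are about the same.

The next question is how far each path has gone at its transition state, where the reacting atoms form a ring of five atoms. Bond orders are Wiberg bond orders in the IAO basis and charges are IAO charges, at B3LYP-D3(BJ)/def2-SVP. The transition state is early in both paths. Take path 1 now. O8-C6 stands at 35% of its change in bond order at the transition state of path 1, and N2-C7 stands at 44% of its change in bond order. The same two bonds of the other orientation join the opposite alkene carbons. O8-C7 stands at 34% of its change in bond order at the transition state of path 2, and N2-C6 stands at 45% of its change in bond order.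

Charges are the next thing to compare. The two paths are about the same in the charge on O8 and the charge on N2, all at the transition state. The alkene carbons are where the orientations differ in their atoms. The optimised structures have C6 with a charge of -0.06 e at the transition state of path 1 and C7 with a charge of -0.12 e. The other orientation has C7 with a charge of -0.07 e at the transition state of path 2 and C6 with a charge of -0.11 e.

For the two ring products, the reaction energy in electronic energy between the separate, relaxed molecules of the two sides at ωB97M-V/def2-TZVP//B3LYP-D3(BJ)/def2-SVP in the gas phase on path 1, -14.5 kcal/mol, and that on path 2, -14.4 kcal/mol, are about the same. A second pair of barriers comes from the method of the geometries, and the barrier in electronic energy above the separated molecules at B3LYP-D3(BJ)/def2-SVP in the gas phase on path 1, 22.2 kcal/mol, and that on path 2, 21.9 kcal/mol, are about the same.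

Back to the question that was set. Between the two orientations, the barrier in electronic energy above the separated molecules at ωB97M-V/def2-TZVP//B3LYP-D3(BJ)/def2-SVP in the gas phase of path 2 and that of path 1 lie 0.2 kcal/mol apart, which counts as about the same. Path 2 and path 1 lie too close to name a winner.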